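`CC(=O)[C:3]([CH:5]=[CH2:1])=[CH2:2].C[N:4]=[O:6]>>CC(=O)[C:3]1=[CH:5][CH2:1][N:4](C)[O:6][CH2:2]1`

`C[C:3]([CH:5]=[CH2:1])=[CH2:2].C[N:4]=[O:6]>>C[C:3]1=[CH:5][CH2:1][N:4](C)[O:6][CH2:2]1`

Read from left to right, both reactions drawn here are of one class: each is a hetero-Diels-Alder reaction of a diene with a heterodienophile.

Both the acetyl member and the methyl member use the same heterodienophile, nitrosomethane, in which N4 carries a methyl group and is doubly bonded to O6. Both also use the same four-carbon diene chain: C1-C5 and C3-C2 are its double bonds, joined through the single bond C5-C3, and C1 and C2 are its methylene ends. In each reaction two bonds form, C1-N4 and C2-O6. In the same step, C1-C5 and C3-C2 drop to single bonds, C5-C3 rises to a double bond, and N4-O6 drops to a single bond. The one group that is changed stands on C3: the acetyl member has an acetyl group there, a carbonyl carbon bearing its own methyl group, and the methyl member has a methyl group, which makes its diene isoprene. C3 is an inner carbon of the diene and belongs to neither new bond. It is bonded directly to C2, which gains the bond to O6, and to C5, the neighbour of C1, which gains the bond to N4. Each product is a six-membered ring of C3, C5, C1, N4, O6 and C2, with a methyl group on N4 and a ring double bond between C5 and C3. The acetyl member's product keeps its acetyl group on C3, and the methyl member's product keeps its methyl group there.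

No structure is optimised anew for the other kind of energy: geometries and harmonic frequencies are those of B3LYP-D3(BJ)/def2-SVP; either member's barrier starts from the separated molecules; the level B3LYP-D3(BJ)/def2-SVP and the gas phase apply to every barrier here; a gap is called only where it is larger than 1.0 kcal/mol; the zero-point-corrected energy is the electronic energy plus the zero-point energy of the harmonic vibrations. The barriers in electronic energy are 8.2 kcal/mol for the acetyl member and 12.1 kcal/mol for the methyl member, a gap of 3.9 kcal/mol with the acetyl member as the lower. In the zero-point-corrected energy the calculation gives 10.2 kcal/mol for the acetyl member and 13.9 kcal/mol for the methyl member: the acetyl member has the lower barrier, by 3.7 kcal/mol. The barriers move by +2.0 kcal/mol for the acetyl member and by +1.8 kcal/mol for the methyl member between electronic energy and the zero-point-corrected energy; with its sign, as the methyl member's barrier less the acetyl member's, the gap reads +3.9 kcal/mol and then +3.7 kcal/mol: a move of 0.2 kcal/mol. Over 509 counted pairs, made of 516 reactions of this class, a single barrier moves by a median of 2.1 kcal/mol, the gap of a pair by a median of 0.2 kcal/mol, signs left aside; eight of ten gaps stay within 0.4 kcal/mol; among the 357 pairs with a called gap in electronic energy the order is the same in the zero-point-corrected energy for 344, the other way round for none and too close to call for 13; this pair is among those counted. As for a further pair of this class, the gap in the zero-point-corrected energy is usually found within 0.4 kcal/mol of the gap in electronic energy; against a gap's 0.2 kcal/mol, a barrier's own median move is 2.1 kcal/mol: twice as much or more; none of these numbers says how accurate the harmonic treatment is. For this pair the gap's move is 0.2 kcal/mol: within the 0.4 kcal/mol that covers eight cases of ten; and the order stands: the lower barrier is the acetyl member's in electronic energy and in the zero-point-corrected energy.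

How often such an estimate holds was counted on some computed cases of the class; for further cases it may hold less often.

B3LYP-D3(BJ)/def2-SVP puts the electronic barriers too low: on the same geometries ωB97M-V/def2-TZVP gives 17.9 kcal/mol for the acetyl member and 22.5 kcal/mol for the methyl member.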